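The bonds to make are those of `O=[C:3]=[C:4](Cl)Cl.CCC[C:1]#[C:2]CC>>CCC[C:1]1=[C:2](CC)[C:3](=O)[C:4]1(Cl)Cl`: C4-C1 and C3-C2. The ketene brings C3, which carries the oxygen, and C4, which carries both chlorines. The alkyne brings C1, with its propyl chain, and C2, with its ethyl group. C4 bonds to C1 and C3 bonds to C2, so a ring closes. C4-C3 drops to a single bond and C2-C1 drops to a double bond. In the product, C1, C2, C3 and C4 make up a four-membered ring, with the oxygen still double-bonded to C3. As drawn, from left to right, this step is a [2+2] cycloaddition of a ketene with an alkyne to a cyclobutenone.

The saddle point and the minima on both sides were optimised at B3LYP-D3(BJ)/def2-SVP, and every other level here is a single point on those geometries. How high is the saddle point? How much energy separates the two sides? How far does each number differ from level to level? What follows is electronic energy at B3LYP-D3(BJ)/def2-SVP in the gas phase, with each barrier counted from the separated molecules, wherever nothing else is named.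

Where the geometry was found, the saddle point carries a 3.0 kcal/mol barrier in electronic energy above the separated molecules at B3LYP-D3(BJ)/def2-SVP in the gas phase. From end to end, the step comes out with a reaction energy that comes to -62.4 kcal/mol in electronic energy between the separate, relaxed molecules of the two sides at B3LYP-D3(BJ)/def2-SVP in the gas phase.

What happens on the same basis set with a different level? The saddle point carries a 12.4 kcal/mol barrier in electronic energy above the separated molecules at B3LYP/def2-SVP//B3LYP-D3(BJ)/def2-SVP in the gas phase. The step from end to end has a reaction energy that comes to -53.0 kcal/mol in electronic energy between the separate, relaxed molecules of the two sides at B3LYP/def2-SVP//B3LYP-D3(BJ)/def2-SVP in the gas phase. In electronic energy in the gas phase, the change from B3LYP-D3(BJ)/def2-SVP to B3LYP/def2-SVP//B3LYP-D3(BJ)/def2-SVP raises the barrier, counted from the separated molecules, by 9.4 kcal/mol.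

What about another basis set? The saddle point now comes with a 6.1 kcal/mol barrier in electronic energy above the separated molecules at B3LYP-D3(BJ)/def2-TZVP//B3LYP-D3(BJ)/def2-SVP in the gas phase. Across the step, the figure is a reaction energy that comes to -54.6 kcal/mol in electronic energy between the separate, relaxed molecules of the two sides at B3LYP-D3(BJ)/def2-TZVP//B3LYP-D3(BJ)/def2-SVP in the gas phase. In electronic energy in the gas phase, the change from B3LYP-D3(BJ)/def2-SVP to B3LYP-D3(BJ)/def2-TZVP//B3LYP-D3(BJ)/def2-SVP raises the barrier, counted from the separated molecules, by 3.1 kcal/mol.

And a different functional on that basis set? The saddle point has an 8.8 kcal/mol barrier in electronic energy above the separated molecules at ωB97M-V/def2-TZVP//B3LYP-D3(BJ)/def2-SVP in the gas phase. The two sides stand apart by a reaction energy that comes to -59.3 kcal/mol in electronic energy between the separate, relaxed molecules of the two sides at ωB97M-V/def2-TZVP//B3LYP-D3(BJ)/def2-SVP in the gas phase. In electronic energy in the gas phase, the change from B3LYP-D3(BJ)/def2-SVP to ωB97M-V/def2-TZVP//B3LYP-D3(BJ)/def2-SVP raises the barrier, counted from the separated molecules, by 5.8 kcal/mol.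

The last functional on that basis set gives the saddle point a 9.6 kcal/mol barrier in electronic energy above the separated molecules at ωB97X-D/def2-TZVP//B3LYP-D3(BJ)/def2-SVP in the gas phase. For the whole step it gives a reaction energy that comes to -59.4 kcal/mol in electronic energy between the separate, relaxed molecules of the two sides at ωB97X-D/def2-TZVP//B3LYP-D3(BJ)/def2-SVP in the gas phase. In electronic energy in the gas phase, the change from B3LYP-D3(BJ)/def2-SVP to ωB97X-D/def2-TZVP//B3LYP-D3(BJ)/def2-SVP raises the barrier, counted from the separated molecules, by 6.6 kcal/mol.

One basis set remains, and with it the step has a reaction energy that comes to -63.8 kcal/mol in electronic energy between the separate, relaxed molecules of the two sides at B3LYP-D3(BJ)/6-31G(d)//B3LYP-D3(BJ)/def2-SVP in the gas phase. In electronic energy in the gas phase, the change from B3LYP-D3(BJ)/def2-SVP to B3LYP-D3(BJ)/6-31G(d)//B3LYP-D3(BJ)/def2-SVP lowers the barrier, counted from the separated molecules, by 1.8 kcal/mol. The saddle point here carries a 1.2 kcal/mol barrier in electronic energy above the separated molecules at B3LYP-D3(BJ)/6-31G(d)//B3LYP-D3(BJ)/def2-SVP in the gas phase. It also carries a 7.6 kcal/mol barrier in electronic energy above the complex of the two partners at B3LYP-D3(BJ)/6-31G(d)//B3LYP-D3(BJ)/def2-SVP in the gas phase. One caution: in a basis of this size each partner borrows the other's basis functions once the two are close, which lowers the complex and the transition state by a few kcal/mol against the separated molecules (basis-set superposition).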